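`[Pd+:2]([c:4]1c(C)noc1/C=C/c1c(OC[C@@H](O)CNC(C)(C)C)cccc1)(<-[OH:6][B-:5]1(OCCO1)[c:3]1ccc(F)cc1)<-[P:1](C(C)(C)C)(C(C)(C)C)C`

We begin at the metal: Pd2 holds the isoxazole ring through C4, a phosphorus donor through P1 and a borate oxygen through O6, and the whole step goes on the board here: `[Pd+:2]([c:4]1c(C)noc1/C=C/c1c(OC[C@@H](O)CNC(C)(C)C)cccc1)(<-[OH:6][B-:5]1(OCCO1)[c:3]1ccc(F)cc1)<-[P:1](C(C)(C)C)(C(C)(C)C)C>>[Pd:2]([c:4]1c(onc1C)/C=C/c1c(cccc1)OC[C@H](CNC(C)(C)C)O)([c:3]1ccc(F)cc1)(<-[P:1](C(C)(C)C)(C)C(C)(C)C)<-[OH:6][B:5]1OCCO1`. Pd2 carries di-tert-butylmethylphosphine through P1. On boron we read the fluorophenyl ring at C3, the hydroxyl oxygen O6 and the two oxygens of a five-membered glycol ring. Out on the isoxazole, a methyl group sits on one flank of C4, and on the other flank an alkenyl arm leads to a benzene ring carrying an ether chain with an alcohol and a tert-butyl amine. The change drawn is a transmetalation from boron to palladium. Pd2-C3 forms and C3-B5 breaks. This is one step of the cycle, from a complex taken as already formed. The drawing leaves it out, but C3 bridges B5 and Pd2 from the start. Both energies and geometries come from OrbMol v2, which is a neural network potential.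

The forecaster saw a cationic square-planar palladium whose fourth site, opposite P1, was already held by a weak contact from C3, and judged the pre-organisation good, with the four-membered ring of Pd2, O6, B5 and C3 already in place. The forecaster took the tetrahedral anionic boron to make the C3-B5 bond electron-rich and easy to break, and thought the fluoroaryl ring only mildly deactivated. At the saddle point the forecaster pictured C3 bridging the two centres while B5 moved towards trigonal. Ring strain and the strong donor P1 opposite the incoming aryl seemed enough to keep the barrier from vanishing, and a middling value looked likely. The loss of charge separation and the gain of a full palladium-aryl bond pointed clearly downhill, even with O6 turning into a poor neutral donor. The saddle point was imagined as somewhat late, with the forming bond almost complete and the breaking bond stretched well past its normal length.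

Now we open the calculation. The potential approximates ωB97M-V with def2-TZVPD. What does moving C3 from boron to palladium cost us? Energies are gas-phase electronic energy, counted from the first minimum. The step takes a climb of 8.9 kcal/mol to the saddle point. A single starting conformer stands behind the barrier. The step ends 2.9 kcal/mol below its start, leaving 11.8 kcal/mol for the reverse step. On the barrier the forecaster offered 11.0 kcal/mol, which is 2.1 kcal/mol too high. On end minus start the forecaster named -14.0 kcal/mol, which is 11.1 kcal/mol too low.

How far does C3 travel towards the metal? Before the step Pd2-C3 is 2.36 Å, at the saddle point 2.15 Å, after the step 2.04 Å. The forecast of 2.14 Å for the forming bond at the saddle point was 0.01 Å too short. And how far does it pull away from boron? Before the step C3-B5 is 1.64 Å, at the transition state 1.98 Å. The guess for the breaking bond at the transition state, 1.88 Å, ended up 0.10 Å too short. What do the other bonds at the metal do meanwhile? Around Pd2, C3 faces P1 and O6 faces C4 in the transition structure, and the angle P1-Pd2-C3 runs from 179° in the transition state to 176° after the step. Pd2-C4 is 1.97 Å at all three points, while Pd2-P1 passes from 2.27 Å through 2.33 Å at the saddle point to 2.40 Å. Finally we turn to boron on the board. B5-O6 is 1.56 Å before the step, 1.46 Å at the transition state and 1.39 Å after the step. The sum of the three oxygen-boron-oxygen angles at B5 reads 341° at the saddle, against 324° before the step and 360° after the step.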